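The bonds to be made and broken can be read off this drawing, with labels on the reacting atoms: `C[N:2]=[N+:9]=[N-:1].C[C:3]#[C:6]c1cccc(F)c1>>C[n:2]1[n:9][n:1][c:6](-c2cccc(F)c2)[c:3]1C`. As drawn, from left to right, this step is a 1,3-dipolar cycloaddition of an azide to an alkyne. N2-C3 and N1-C6 are the two new bonds, and no bond breaks outright. The azide is methyl azide, a chain of three nitrogens: N2 carries the methyl group and is double-bonded to N9, the central nitrogen with the formal plus charge, and N9 is double-bonded to the terminal N1, which has the formal minus charge. The alkyne is internal: C3 carries a methyl group and C6 carries a phenyl ring with a fluorine meta to the alkyne. In the product, N2-N9, N9-N1 and C3-C6 are bonds of a five-membered triazole ring, and the triple bond of the alkyne is lost. N2, the nitrogen with the methyl group, is bonded to C3, the alkyne carbon with the methyl group, and the terminal N1 is bonded to C6, the carbon with the aryl ring. All barriers rest on electronic energies from B3LYP-D3(BJ)/def2-SVP; nothing was optimised in a solvent model: the gas-phase geometries are kept, and the energy in such a model is computed on them as they are; the zero of every barrier is the separated molecules. This step has a barrier of 16.3 kcal/mol in the gas phase and one of 17.1 kcal/mol in a conductor-like polarizable continuum model of toluene; the shift with the change of medium is +0.8 kcal/mol. Looking at all 486 counted steps of this class, the barrier shifts by a median of +1.1 kcal/mol, in eight of ten steps by +0.6 kcal/mol to +1.7 kcal/mol; this step is one of the counted; it lies within that span. Turning to a further step of this class, to get the barrier in the conductor-like model of toluene, add 1.1 kcal/mol to the one in the gas phase; the margin on that is 0.6 kcal/mol, the span's greatest distance from the median; the margin takes up the spread of the shift: how near a continuum model comes to a real solvent is another matter; with 0.6 kcal/mol of margin on 1.1 kcal/mol, eight cases of ten share the sign of the shift, while its size runs from +0.6 kcal/mol to +1.7 kcal/mol. With this step's own numbers the rule reads 16.3 kcal/mol plus 1.1 kcal/mol, or 17.4 kcal/mol; in the conductor-like model of toluene the calculation finds 17.1 kcal/mol, so that 0.3 kcal/mol lies between the two, inside the margin; with nothing added the gap would be 0.8 kcal/mol.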